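How far along its path does the saddle point of this step lie, and where does that place it among steps of its kind?

Begin with the drawing, and with what sits at the reacting atoms: `FC(F)(F)c1ccc([N:2]=[N+:1]=[N-:9])cc1.C1CC1[CH:5]=[CH2:6]>>FC(F)(F)c1ccc([N:2]2[N:1]=[N:9][C@@H:5](C3CC3)[CH2:6]2)cc1`.

The step drawn here, read from left to right, is a 1,3-dipolar cycloaddition of an azide to an alkene.

Take each molecule in turn. The azide is an aryl azide: N2 carries a benzene ring, and the trifluoromethyl group stands on that ring para to the azide. From N2 the chain runs through N1 to N9. N9 is the terminal nitrogen, and its one neighbour is N1. As drawn, N1 bears a formal positive charge and N9 a formal negative charge. The two ends of the azide therefore differ: one carries the aryl group, and the other carries no group at all.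

The alkene has two different ends as well. C5 carries a cyclopropyl group and one hydrogen, while C6 is a methylene end with two hydrogens.

Now trace the atoms across the arrow. In the product N2 is bonded to C6, and N9 is bonded to C5. The nitrogen with the aryl group has met the methylene end, and the terminal nitrogen has met the carbon with the cyclopropyl group. Two bonds form: N2-C6 forms, and N9-C5 forms. N2-N1 drops to a single bond, and C6-C5 drops to a single bond. N9-N1 is drawn as a double bond on both sides of the arrow. The formal charges of the azide are absent from the product as drawn.

The product holds a ring of five atoms, which runs N2, N1, N9, C5, C6 and back to N2. The aryl group stays on N2, with the trifluoromethyl group still para on the benzene ring. The cyclopropyl group and one hydrogen stay on C5, which is drawn as a stereocentre, and C6 is now a ring methylene between N2 and C5.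

On the way there, at the saddle point, the reacting atoms form a ring of five atoms.

A bond's progress is the share made of its change in Wiberg bond order from end to end of the path; the energies, electronic, in the gas phase, at B3LYP-D3(BJ)/def2-SVP, count from the complex of the two partners.

The barrier comes to 20.5 kcal/mol, the reaction energy to -22.2 kcal/mol.

At the saddle point N2-C6 measures 2.15 Å (bond order 0.33) and N9-C5 measures 2.14 Å (bond order 0.36).

35%: so far, on the mean, the two forming bonds have come at the saddle point; over 434 steps of the class, computed alike, the median is 35%, and the middle eight tenths run from 26% to 39%: this step lies inside that span.

Of these steps the half with a reaction energy of -21.0 kcal/mol or under has its saddle points at a median of 34%, the other half at 37%: in this class the bonds have come less far at the saddle points of the more downhill steps; this step is of the more downhill half.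

Over 87 classes computed alike the classes' saddle points lie at a median of 27% in the most downhill third of the classes, by their median reaction energies (-107.9 kcal/mol to -31.5 kcal/mol), of 39% in the middle third and of 51% in the third at the uphill end (-9.5 kcal/mol to +39.7 kcal/mol); this step's class, at -21.0 kcal/mol, stands in the middle third; for related steps textbooks know this direction, the more downhill the earlier the saddle point, as the Hammond postulate.

A next step of this step's class has 9 points to allow for around the class's median: eight of ten or more of its steps keep within that; less far the more downhill that next step is.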